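`O=C1CC[N+:3](=[CH2:7])[N-:8]1.c1coc([C:9]#[CH:1])c1`

Let us start at the board with the reacting atoms. C7 is a bare methylene carbon, double-bonded to the ring nitrogen N3, which bears the formal positive charge. Next to N3 sits N8, with the formal negative charge and the ring carbonyl carbon as its neighbour. On the other partner, C1 is the terminal alkyne carbon with its one hydrogen, and C9 carries the furyl group. We write the step out: `O=C1CC[N+:3](=[CH2:7])[N-:8]1.c1coc([C:9]#[CH:1])c1>>O=C1CC[N:3]2[CH2:7][CH:1]=[C:9](c3ccco3)[N:8]12`.

The step drawn here, read from left to right, is a 1,3-dipolar cycloaddition of an azomethine imine to an alkyne.

As drawn, C7-C1 forms and N8-C9 forms in the same step. C7-N3 drops to a single bond, and C1-C9 drops to a double bond.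

What would a forecaster say with only these structures in hand? It would call the dipole reactive and the alkyne a reasonable partner. The forecaster reasoned that delocalization onto the carbonyl should cost some reactivity. The forecaster argued that a favourable polarity match and two small reacting ends should offset that cost. The forecaster reasoned that trading a triple bond for a double bond and two new sigma bonds should release energy, and that the lost delocalization of the dipole would offset only part of it. The furyl group's conjugation with the new double bond was thought to help as well.

Now we need a convention for the board: unless something else is named, an energy here is an electronic energy at ωB97M-V/def2-TZVP on geometries from B3LYP-D3(BJ)/def2-SVP in the gas phase and a barrier is counted from the separated molecules. For the saddle point the calculation gives a barrier of 10.1 kcal/mol above the separated molecules, in electronic energy at ωB97M-V/def2-TZVP//B3LYP-D3(BJ)/def2-SVP in the gas phase. The blind forecast of 14.0 kcal/mol for the barrier in electronic energy above the separated molecules at ωB97M-V/def2-TZVP//B3LYP-D3(BJ)/def2-SVP in the gas phase lies 3.9 kcal/mol over the calculated value.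

That is the bare electronic energy, so we go through the other kinds in turn. Zero-point energy is the vibrational energy that every molecule retains in its lowest vibrational state. With that term included we have a barrier of 10.9 kcal/mol above the separated molecules, in electronic energy with zero-point energy at ωB97M-V/def2-TZVP//B3LYP-D3(BJ)/def2-SVP in the gas phase. Enthalpy comes next, with a barrier of 10.6 kcal/mol above the separated molecules, in enthalpy at ωB97M-V/def2-TZVP//B3LYP-D3(BJ)/def2-SVP in the gas phase. Free energy brings us to a barrier of 23.1 kcal/mol above the separated molecules, in free energy (harmonic, 1 atm) at ωB97M-V/def2-TZVP//B3LYP-D3(BJ)/def2-SVP in the gas phase. Going from electronic energy to free energy (harmonic, 1 atm) at B3LYP-D3(BJ)/def2-SVP in the gas phase raises the barrier, counted from the separated molecules, by 13.0 kcal/mol. For the low modes, the Grimme treatment gives a barrier of 24.1 kcal/mol above the separated molecules, in free energy (low modes after Grimme, 1 atm) at ωB97M-V/def2-TZVP//B3LYP-D3(BJ)/def2-SVP in the gas phase. The standard state is the remaining choice, with a barrier of 21.2 kcal/mol above the separated molecules, in free energy (harmonic, 1 M) at ωB97M-V/def2-TZVP//B3LYP-D3(BJ)/def2-SVP in the gas phase and a barrier of 22.2 kcal/mol above the separated molecules, in free energy (low modes after Grimme, 1 M) at ωB97M-V/def2-TZVP//B3LYP-D3(BJ)/def2-SVP in the gas phase.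

So far every barrier counts from the separated molecules. Where else can the count start? The two partners also form a complex at the reactant end of the path, and from that minimum we read a barrier of 18.5 kcal/mol above the complex of the two partners, in electronic energy at ωB97M-V/def2-TZVP//B3LYP-D3(BJ)/def2-SVP in the gas phase. The same zero in free energy carries a barrier of 20.8 kcal/mol above the complex of the two partners, in free energy (harmonic, 1 atm) at ωB97M-V/def2-TZVP//B3LYP-D3(BJ)/def2-SVP in the gas phase. Counted from the complex of the two partners the barrier in electronic energy at B3LYP-D3(BJ)/def2-SVP in the gas phase is 10.3 kcal/mol higher than counted from the separated molecules. Keep basis-set superposition in mind: with a double-zeta basis, partners that sit close use each other's basis functions, so the complex and the saddle point both come out a few kcal/mol too low relative to the separated molecules.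

We end on where the step leads, the product `O=C1CCN2CC=C(c3ccco3)N12`. The path closes with a -46.7 kcal/mol reaction energy between the minima at the two ends of the path, in electronic energy at ωB97M-V/def2-TZVP//B3LYP-D3(BJ)/def2-SVP in the gas phase. We also note a -46.2 kcal/mol reaction energy between the minima at the two ends of the path, in electronic energy at B3LYP-D3(BJ)/def2-SVP in the gas phase. The relaxed molecules show a -60.0 kcal/mol reaction energy between the separate, relaxed molecules of the two sides, in electronic energy at ωB97M-V/def2-TZVP//B3LYP-D3(BJ)/def2-SVP in the gas phase. The blind forecast of -50.0 kcal/mol for the reaction energy in electronic energy between the separate, relaxed molecules of the two sides at ωB97M-V/def2-TZVP//B3LYP-D3(BJ)/def2-SVP in the gas phase lies 10.0 kcal/mol over the calculated value.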